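`C/[C:5](=[CH:3]/[C:8](C(F)(F)F)=[O:7])[O:6][C:2](=O)c1ccccc1F>>C[C:5](/[CH:3]=[C:8](/C(F)(F)F)[O:7][C:2](=O)c1ccccc1F)=[O:6]`

`C/[C:5](=[CH:3]/[C:8](C(F)(F)F)=[O:7])[O:6][C:2](=O)c1cccc(C#N)c1>>C[C:5](/[CH:3]=[C:8](/C(F)(F)F)[O:7][C:2](=O)c1cccc(C#N)c1)=[O:6]`

The two reactions drawn here belong to one class: read from left to right, each is a 1,5-shift of an acyl group between the two oxygens of an enol ester of a 1,3-dicarbonyl compound.

Both reactions share one skeleton around the reacting atoms. In each reactant, a methyl group and O6 stand on C5; C5 is double-bonded to C3; C3 carries one hydrogen and is joined to C8; and C8 bears a trifluoromethyl group and the carbonyl oxygen O7. O6 is linked to C2, the carbonyl carbon of an aroyl group, and this link makes each molecule an enol ester. In both the 2-fluorophenyl member and the 3-cyanophenyl member, the new bond O7-C2 forms and the bond O6-C2 breaks. In the same step, C5-O6 rises to a double bond, C8-C3 rises to a double bond, O7-C8 drops to a single bond and C3-C5 drops to a single bond. The one changed group is the aryl ring on C2, the atom at which one bond forms and one breaks. The 2-fluorophenyl member has fluorine on the ring carbon next to the ring carbon bound to C2; the 3-cyanophenyl member has a cyano group at the meta position of the ring. Each product is again an enol ester: the aroyl group stands on O7, which is bound to C8 with its trifluoromethyl group, and C5 is the carbonyl carbon of a methyl ketone.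

At 1.0 kcal/mol or less a gap counts as too close to call; both members' barriers are counted from the reactant at its lowest located minimum; the energies at both levels rest on the geometries optimised at B3LYP-D3(BJ)/def2-SVP; electronic energy and the gas phase hold for every barrier here. At B3LYP-D3(BJ)/def2-SVP one finds a barrier of 13.8 kcal/mol for the 2-fluorophenyl member and of 15.8 kcal/mol for the 3-cyanophenyl member; between the two lies a gap of 2.0 kcal/mol, the 2-fluorophenyl member being the lower. The 2-fluorophenyl member's barrier stands at 14.6 kcal/mol and the 3-cyanophenyl member's at 15.8 kcal/mol at B3LYP-D3(BJ)/def2-TZVP; the 2-fluorophenyl member's is the lower by 1.2 kcal/mol. The change from B3LYP-D3(BJ)/def2-SVP to B3LYP-D3(BJ)/def2-TZVP moves the 2-fluorophenyl member's barrier by +0.8 kcal/mol and the 3-cyanophenyl member's by 0.0 kcal/mol; the gap, the 3-cyanophenyl member's barrier less the 2-fluorophenyl member's, goes from +2.0 kcal/mol to +1.2 kcal/mol: a move of 0.8 kcal/mol. With 311 pairs of 235 reactions of this class counted, barriers move by 0.3 kcal/mol in the median, gaps by 0.3 kcal/mol, each taken without its sign; in eight of ten pairs the gap moves by 0.7 kcal/mol at most; counted over the 175 pairs whose gap is called at B3LYP-D3(BJ)/def2-SVP: the same order at B3LYP-D3(BJ)/def2-TZVP in 144, the other order in none, too close to call in 31; this pair is one of those counted. Turning to a further pair of the class, the gap at B3LYP-D3(BJ)/def2-SVP stands for the gap at B3LYP-D3(BJ)/def2-TZVP, give or take 0.7 kcal/mol in eight cases of ten; the barriers themselves move no further in this class: 0.3 kcal/mol in the median against 0.3 kcal/mol; how true either level is lies outside these numbers. Worked on this pair: a move of 0.8 kcal/mol, beyond the 0.7 kcal/mol that eight of ten keep; the order of the two holds, with the 2-fluorophenyl member the lower at B3LYP-D3(BJ)/def2-SVP as at B3LYP-D3(BJ)/def2-TZVP.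

How often such an estimate holds was counted on some computed cases of the class; for further cases it may hold less often.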